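How high is the barrier for this step, and what do its two changing bonds look like at the saddle point: `C(C(=O)O)n1nc(c2cc(n[n:2]c21)-c1c2ccccn2nc1-c1ccccc1)N.C(=C)[CH2:7][Br:1]>>n1c(cc2c(n(nc2N)CC(O)=O)[n+:2]1[CH2:7]C=C)-c1c(nn2c1cccc2)-c1ccccc1.[Br-:1]`?

Let us begin with the drawing. C7 carries Br1 and sits next to the carbon-carbon double bond of the allyl group. N2 has a second ring nitrogen on one side and a ring-fusion carbon on the other. That carbon is bonded to a ring nitrogen bearing the arm that ends in the carboxylic acid group. Beyond the second ring nitrogen stands the carbon with the fused heteroaryl substituent, which holds a phenyl group. N2-C7 forms and C7-Br1 breaks. Both reactants are neutral, and the products are a cation on the ring and bromide.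

As drawn, the step is an SN2 attack on an alkyl halide by a pyridine-type ring nitrogen.

What would one expect from these structures? The forecaster reasoned that forming a cation and an anion from neutral partners should be costly. It reasoned that the allyl group and the electron-rich ring should help. It thought that the acidic hydroxyl of the arm could reach the departing bromine and lower the barrier further. It expected a late transition state with C7-Br1 strongly stretched and N2-C7 well formed.

Now look at the bonds themselves. In the reactants we have C7-Br1 measuring 1.97 Å at the path's start. The saddle point shows an N2-C7 separation of 1.99 Å and C7-Br1 at 2.63 Å in the transition state, and in the product we have an N2-C7 separation of 1.49 Å at the path's product end. For the forming bond, the blind forecast of 2.03 Å for N2-C7 at the saddle point turned out 0.04 Å too long. The guess of 2.50 Å for C7-Br1 came out 0.13 Å too short.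

To read how far each bond has changed, note that bond orders (Wiberg) and charges were taken from GFN2-xTB. The saddle point has a bond order of 0.36 for N2-C7 at the transition state and a bond order of 0.40 for C7-Br1.

And which partner gives electrons there? The substrate has given up charge at the transition state, and the allyl bromide has taken up charge at the transition state.

That brings us to your question of height. For the energy, numbers mean gas-phase free energy (Grimme's treatment of low modes, 1 atm and 298 K), measured from the partners' complex, unless said otherwise. Both energies and geometries are those of OrbMol v2 (a neural network potential). The calculation gives this step a 32.0 kcal/mol barrier. The blind guess of 22.0 kcal/mol for the barrier came out 10.0 kcal/mol too low. One initial conformer stands behind the barrier. The potential imitates ωB97M-V with def2-TZVPD.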